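Notes to self on the allyl vinyl sulfide `C=CCSC(=C)C(C)C`, labelled `CC(C)[C:4]([S:2][CH2:8][CH:7]=[CH2:5])=[CH2:3]`. Start with what sits where. S2 is the hinge: on one side it is bonded to C4, on the other to the methylene C8. C4 carries an isopropyl group and a double bond to the terminal methylene C3. C8 is the start of an allyl group, joined to C7, which is double-bonded to the terminal methylene C5. The two chain ends are therefore C3 and C5, both unsubstituted methylene carbons, and the isopropyl group stands on C4, next to S2 and C3.

The product is `[CH2:8]=[CH:7][CH2:5][CH2:3][C:4](=[S:2])C(C)C`. Reading reactant against product: C3-C5 forms. S2-C8 breaks. C4-S2 rises to a double bond, and so does C8-C7. C3-C4 drops to a single bond, and C7-C5 does likewise. At the transition state the reacting atoms form a ring of six atoms, in the chair shape.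

What would one expect without any numbers? The forecaster reasoned that the carbon-sulfur bond is long and weak and so should be easy to stretch. It reasoned that the six-atom array should therefore be reached with little distortion. The isopropyl group on C4 was expected to do little to the barrier. The forecaster thought the thioketone product offers only a limited driving force, so that the transition state would be central. On the sequence, the forecaster argued that breaking of the soft carbon-sulfur bond would run ahead of making the carbon-carbon bond. It still expected both changes to belong to one event with no intermediate, so the path should run in one stage.

Conventions, so I do not mix things up when I reread this: unless something else is named, an energy here is an electronic energy at B3LYP-D3(BJ)/def2-SVP in the gas phase, and a barrier is counted from the minimum at the reactant end of the path. Also, by bond order is meant the Wiberg bond order in the IAO basis, by charge the IAO charge.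

Now walk the path from the reactant end. The things to watch are the gap between the two methylene ends and the link from sulfur to the allyl group. Near the start of the stretch, 4% into the stretch of the path in which the bonds change, the electronic energy at B3LYP-D3(BJ)/def2-SVP in the gas phase stands at 6.0 kcal/mol above the minimum at the reactant end of the path; C3-C5 is 2.68 Å long (bond order 0.06), S2-C8 is 1.94 Å long (0.88).

Where is the top? According to the calculation, the transition state comes at 47% of the stretch of the path in which the bonds change. On the placement of the saddle point: the blind forecast that the transition state would be central holds: judged by how far the bond changes have come, the transition state is central.

The height of the climb comes out as an 18.0 kcal/mol barrier in electronic energy above the minimum at the reactant end of the path at B3LYP-D3(BJ)/def2-SVP in the gas phase. A single point on the same geometry gives a 25.0 kcal/mol barrier in electronic energy above the minimum at the reactant end of the path at ωB97M-V/def2-TZVP//B3LYP-D3(BJ)/def2-SVP in the gas phase. As for the height, the blind forecast of 26.0 kcal/mol for the barrier in electronic energy above the minimum at the reactant end of the path at B3LYP-D3(BJ)/def2-SVP in the gas phase lies 8.0 kcal/mol over the calculated value.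

Next, look at the same two contacts on the product side of the top. There, 77% into the stretch of the path in which the bonds change, the electronic energy at B3LYP-D3(BJ)/def2-SVP in the gas phase stands at 6.3 kcal/mol above the minimum at the reactant end of the path; C3-C5 is 1.71 Å long (bond order 0.85), S2-C8 is 2.59 Å long (0.14).

How do the two main bond changes sit relative to each other? In the computed path, S2-C8 reaches half of its change at 45% of the stretch of the path in which the bonds change, and C3-C5 reaches half of its change at 52% of that stretch. Turning to the sequence, the blind forecast that S2-C8 would change before C3-C5 along the path has the numbers leaning in its favour: they put S2-C8 ahead, though not by enough on every measure for a firm call.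

The forecast that the path would run in one stage holds: along the path the bonds change in one stage.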